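The groups at the reacting atoms come straight off the drawing: `C/[C:8](=[CH:5]/[CH:9]=[N:7]/c1ccoc1)[O:3][SiH:1](C)C>>C[C:8](/[CH:5]=[CH:9]\[N:7](c1ccoc1)[SiH:1](C)C)=[O:3]`. As drawn, from left to right, this step is a 1,5-shift of a silyl group from oxygen to nitrogen. Si1 carries one hydrogen and two methyl groups, and on the left-hand side it is tied to O3. O3 sits on C8, which also bears a methyl group and is double-bonded to C5. C5 and C9 each bear one hydrogen and are joined by a single bond. C9 is double-bonded to N7, an imine nitrogen whose other substituent is a furan ring, attached through a ring carbon that is not bonded to the ring oxygen. The left-hand molecule is a silyl enol ether with that imine at the end of its chain. The right-hand molecule is a methyl ketone with an alkene next to its carbonyl group, and the alkene carbon C9 bears N7. N7 now carries three groups, namely C9, the furan ring and the silyl group, and has no hydrogen. The new bond is N7-Si1, and the bond that is gone is O3-Si1. C8-O3 rises to a double bond and C5-C8 drops to a single bond. C9-C5 rises to a double bond and N7-C9 drops to a single bond. Both levels are run on one set of geometries, from B3LYP-D3(BJ)/def2-SVP; electronic energies in the gas phase are used throughout; a reaction energy is the difference between the reactant and the product, each at its lowest located minimum. From M06-2X/def2-TZVP to ωB97M-V/def2-TZVP this step's reaction energy goes from 2.4 kcal/mol to 0.8 kcal/mol: the reaction energy shifts by -1.6 kcal/mol. Among the 66 steps counted for this class, the median shift is -1.4 kcal/mol, with eight of ten between -2.1 kcal/mol and -0.7 kcal/mol; this step is among those counted and lies inside that span. For a further step in this class, the class's rule gives that step's reaction energy at ωB97M-V/def2-TZVP as the one at M06-2X/def2-TZVP less 1.4 kcal/mol, usually to within 0.7 kcal/mol, that span's farthest reach from its median; such a margin covers the move from one level to the other and says nothing of the error left at the second. Worked on this step, 2.4 kcal/mol less 1.4 kcal/mol makes 1.0 kcal/mol; at ωB97M-V/def2-TZVP the calculation gives 0.8 kcal/mol, 0.2 kcal/mol away, inside the margin.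

How often such an estimate holds was counted on some computed cases of the class; for further cases it may hold less often.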